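Which groups sit on the reacting atoms of `CC(C)CC[S:2][O:5][CH2:4][C:7]#[CH:8]>>CC(C)CC[S@@:2]([CH:8]=[C:7]=[CH2:4])=[O:5]`, and which bonds differ between its two sides? The step drawn here, read from left to right, is a [2,3]-sigmatropic rearrangement of a propargylic sulfenate to an allenyl sulfoxide. On the left, S2 carries a branched five-carbon alkyl chain through a methylene carbon and has O5 as its second partner. O5 is joined to C4, a methylene carbon, and C4 is joined to C7, the inner carbon of a terminal alkyne. C8, the outer alkyne carbon, carries one hydrogen and is triple-bonded to C7. On the right, the molecule is an allenyl sulfoxide, in which S2 bears the alkyl chain, a double bond to O5 and a single bond to C8. C8 carries one hydrogen, C7 carries none and stands between two double bonds, and C4 is a terminal methylene end. The new bond is C8-S2, and the bond that is gone is C4-O5. C7-C4 rises to a double bond. O5-S2 rises to a double bond. C8-C7, triple on the left, is a double bond on the right. S2 has no configuration drawn on the left and is a stereocentre with a defined configuration on the right. The comparison is of electronic energies in the gas phase; reaction energies are differences between the reactant and the product, each at its lowest located minimum; one set of geometries, optimised at B3LYP-D3(BJ)/def2-SVP, serves both levels. At B3LYP-D3(BJ)/def2-SVP this step's reaction energy is 3.9 kcal/mol; at ωB97M-V/def2-TZVP it is -4.7 kcal/mol; that is a shift of -8.6 kcal/mol; the two levels give the reaction energy opposite signs. Among the 89 steps counted for this class, the shift has a median of -7.8 kcal/mol, eight of ten from -9.2 kcal/mol to -6.7 kcal/mol; this step, one of those counted, lies inside that span. Given a further step of the class, its reaction energy at B3LYP-D3(BJ)/def2-SVP less 7.8 kcal/mol stands for the one at ωB97M-V/def2-TZVP, allowing 1.4 kcal/mol, as far as that span reaches from the median; the margin tells how well the one level can stand in for the other in this class, not how accurate either is. Applied to this step, the rule turns 3.9 kcal/mol into -3.9 kcal/mol (less 7.8 kcal/mol); the calculation at ωB97M-V/def2-TZVP has -4.7 kcal/mol, 0.8 kcal/mol away, inside the margin.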